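`C=C[N:4]=[N+:7]=[N-:2].CCC(=O)[C:5](C)=[CH2:6]`

Five atoms make up the ring in which the bonds change: N4, N7, N2, C5 and C6. Trust none of that until the structures have been read. The step as drawn is `C=C[N:4]=[N+:7]=[N-:2].CCC(=O)[C:5](C)=[CH2:6]>>C=C[N:4]1[N:7]=[N:2][C@@:5](C)(C(=O)CC)[CH2:6]1`. As drawn, from left to right, this step is a 1,3-dipolar cycloaddition of an azide to an alkene.

Start with the left-hand molecule. Its three nitrogens run in a chain, N4 to N7 to N2, with N7 bearing the positive formal charge and N2 the negative one; N4 also carries a vinyl group. The right-hand molecule has the double bond C6-C5. C6 is its methylene end, and C5 carries a methyl group and a carbonyl group whose carbon also bears an ethyl group.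

The drawn product settles what must happen to these atoms. N4 is bonded to C6 there and N2 to C5, so a ring closes through two new bonds. N4-C6 forms, and N2-C5 forms. N4-N7 drops to a single bond. C6-C5 drops to a single bond. In the product C5 has four different neighbours: the methyl group, the carbonyl group, N2 and C6. That much can be read from the drawing; energies and bond orders have to come from the calculation.

Two conventions first. Energies are given in electronic energy at B3LYP-D3(BJ)/def2-SVP in the gas phase, unless something else is named, and a barrier is counted from the complex of the two partners. Likewise, the bond orders are of Wiberg's kind, in the IAO basis.

Now the path, from the reactant end. Where does the transition state lie? The transition state comes at 43% of the stretch of the path in which the bonds change. And how far have the forming bonds gone by then, judged by bond order? The two forming bonds have made 33% of their change in bond order at the transition state, on average: by that measure (under 40% early, over 60% late) it is early; where it lies on the way, in per cent of the stretch, is another measure. What do N4-C6 and N2-C5 look like at that transition state? 43% into the stretch of the path in which the bonds change, the electronic energy at B3LYP-D3(BJ)/def2-SVP in the gas phase stands at 17.8 kcal/mol above the complex of the two partners; N4-C6 is 2.08 Å long (bond order 0.36), N2-C5 is 2.26 Å long (0.28).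

How high is that climb, and what does a second level say of it? The climb comes out as a barrier in electronic energy above the complex of the two partners at B3LYP-D3(BJ)/def2-SVP in the gas phase that comes to 17.8 kcal/mol. Beside it stands a barrier in electronic energy above the complex of the two partners at ωB97M-V/def2-TZVP//B3LYP-D3(BJ)/def2-SVP in the gas phase that comes to 21.8 kcal/mol. The path has a single stage.

Past the transition state, how long are N4-C6 and N2-C5? 99% into the stretch of the path in which the bonds change, the electronic energy at B3LYP-D3(BJ)/def2-SVP in the gas phase stands at 14.6 kcal/mol below the complex of the two partners; N4-C6 is 1.51 Å long (bond order 0.93), N2-C5 is 1.62 Å long (0.87). Finished there? At 99% of that stretch the path is not yet at its end: the energy there lies 6.0 kcal/mol above the minimum at the product end of the path. The calculation gives a reaction energy of -20.6 kcal/mol in electronic energy between the minima at the two ends of the path at B3LYP-D3(BJ)/def2-SVP in the gas phase.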